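`CC(=O)[N-:4]/[N+:7](C)=[N:9]/C.CO[C:8](C)=[CH2:6]`

Which of the bonds N9-C8, N4-C6, N9-N7 and C8-C6 have to be made, and which have to be broken, in `CC(=O)[N-:4]/[N+:7](C)=[N:9]/C.CO[C:8](C)=[CH2:6]>>CO[C@:8]1(C)[N:9](C)[N:7](C)[N:4](C(C)=O)[CH2:6]1`?

As drawn, from left to right, this step is a 1,3-dipolar cycloaddition of an azimine to an alkene.

Two bonds form: N9-C8 and N4-C6. None of the four breaks: N9-N7 and C8-C6 each drop to a single bond, and the atoms of each pair stay joined.

What does the azimine bring to the step? The molecule `C/[N:9]=[N+:7](\C)[N-:4]C(C)=O` holds a chain of three nitrogens, N4, N7 and N9. As drawn, N4 at one end carries the formal negative charge and an acetyl group, and a single bond joins it to N7. The middle atom N7 carries the formal positive charge and a methyl group. N9 at the other end carries a methyl group and is doubly bonded to N7.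

What does the alkene bring? The molecule `[CH2:6]=[C:8](C)OC` has its double bond between C8 and C6. C8 carries a methoxy group and a methyl group, and C6 is a methylene end with two hydrogens.

Which end meets which? N9, the end with the methyl group, bonds to C8, the carbon with the methoxy group. N4, the end with the acetyl group, bonds to the methylene end C6.

What is new in the product? The molecule `CO[C@@:8]1(C)[CH2:6][N:4](C(C)=O)[N:7](C)[N:9]1C` has a five-membered ring of C8, N9, N7, N4 and C6, with three nitrogens in a row. The formal charges are gone. C8 is now a stereocentre, bearing N9, C6, the methoxy group and the methyl group, and C6 is a ring methylene bonded to N4.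

Counted from the separated molecules: electronic energies, gas phase, geometries from B3LYP-D3(BJ)/def2-SVP throughout.

This step's barrier is 9.7 kcal/mol at B3LYP-D3(BJ)/def2-SVP and 16.5 kcal/mol at B3LYP-D3(BJ)/def2-TZVP: it moves by +6.8 kcal/mol.

Of its class 162 steps are computed alike: for them that move has a median of +6.4 kcal/mol, and eight of ten lie between +4.5 kcal/mol and +7.8 kcal/mol: this step lies inside that span.

In eight of ten or more of these steps the class's median, added to the barrier at B3LYP-D3(BJ)/def2-SVP, gave the barrier at B3LYP-D3(BJ)/def2-TZVP to within 1.9 kcal/mol: on a next step of the class computed alike allow for that much.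

For this step the sum is 16.1 kcal/mol and the barrier at B3LYP-D3(BJ)/def2-TZVP 16.5 kcal/mol: 0.4 kcal/mol apart, within the allowance; without the median added the miss is 6.8 kcal/mol; this step is itself among the 162 steps counted.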